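What could the forecaster see, and what not? It had the drawn structures, the bonds that change, the level and the medium, and it had none of the calculation's numbers. The reaction as drawn is `N#C[C:2]1=[CH:7]CC[CH:9]=[CH:6]1.COC(=O)[C:3]#[C:1]C(F)(F)F>>COC(=O)[C:3]1=[C:1](C(F)(F)F)[C@H:9]2CC[C@@H:7]1[C:2](C#N)=[CH:6]2`.

The step drawn here, read from left to right, is a Diels-Alder reaction with an alkyne as the dienophile.

Turning an acyl group about its bond to the alkyne carbon can give more than one saddle point, and this record holds one, so its barrier is not shown to be the lowest; in a check of twelve reactions of ester and ketone alkynes (b3lyp-d3bj with def2-svp, three starts each, one group turned) two or three were found, the next about as high as the lowest on ten.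

Before anything can be judged, the atoms have to be placed. Partner A is `N#C[C:2]1=[CH:7]CC[CH:9]=[CH:6]1`, which bears C2, C6, C7 and C9, and partner B is `COC(=O)[C:3]#[C:1]C(F)(F)F`, which bears C1 and C3. Partner A is a six-membered ring with double bonds C2-C7 and C6-C9, and the cyano group stands on C2. Partner B is an alkyne with the ester group on C3 and the trifluoromethyl group on C1. Two bonds form, C7-C3 and C9-C1. C7-C2 and C6-C9 each drop to a single bond, C2-C6 rises to a double bond, and the triple bond C3-C1 ends up double.

What might somebody reason from these drawings alone? The forecaster reasoned that the ester and the trifluoromethyl group should make the alkyne strongly electron-poor. The forecaster argued that the cyano group on C2 would withdraw electron density from the diene and lower its donor ability. The forecaster concluded that this imperfect pairing would raise the barrier. For the two new bonds, C1 was thought to be the more electrophilic end of the alkyne. C9 should keep more donor character than C7, the neighbour of the carbon with the cyano group. The forecaster inferred that C9-C1 would be the shorter of the two at the transition state, with a moderate difference between them. A central transition state was expected, roughly midway along the path.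

Three things now have to be known: how many stages there are, how high the climb is, and what the reacting atoms look like at its top. Take the stages. The path has a single stage.

How high, then? Energies are given in electronic energy at ωB97M-V/def2-TZVP//B3LYP-D3(BJ)/def2-SVP in the gas phase and a barrier is counted from the separated molecules, unless something else is named. The calculation has, with the geometry's own functional and basis, a barrier of 5.9 kcal/mol at B3LYP-D3(BJ)/def2-SVP in the gas phase, in electronic energy, above the separated molecules. Next comes a barrier of 12.5 kcal/mol at ωB97M-V/def2-TZVP//B3LYP-D3(BJ)/def2-SVP in the gas phase, in electronic energy, above the separated molecules. The blind forecast of 23.0 kcal/mol for the barrier in electronic energy above the separated molecules at ωB97M-V/def2-TZVP//B3LYP-D3(BJ)/def2-SVP in the gas phase turned out 10.5 kcal/mol too high. Over the whole step the calculation arrives at a reaction energy of -62.6 kcal/mol at ωB97M-V/def2-TZVP//B3LYP-D3(BJ)/def2-SVP in the gas phase, in electronic energy, between the separate, relaxed molecules of the two sides.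

What does the climb cost each partner, and what comes back? The electronic distortion energy of partner A at B3LYP-D3(BJ)/def2-SVP in the gas phase, 14.6 kcal/mol, is larger than that of partner B, 11.0 kcal/mol. Between the partners the calculation finds an electronic interaction energy of -19.8 kcal/mol between the two distorted partners at the transition state at B3LYP-D3(BJ)/def2-SVP in the gas phase.

Which way could electrons pass between the two molecules? For that one needs the frontier orbitals. Partner A has the HOMO of partner A at -6.6 eV at B3LYP-D3(BJ)/def2-SVP and the LUMO of partner A at -1.9 eV at B3LYP-D3(BJ)/def2-SVP. Partner B has the HOMO of partner B at -8.4 eV at B3LYP-D3(BJ)/def2-SVP and the LUMO of partner B at -2.1 eV at B3LYP-D3(BJ)/def2-SVP. The gap from the HOMO of partner B to the LUMO of partner A at B3LYP-D3(BJ)/def2-SVP, 6.5 eV, is larger than the gap from the HOMO of partner A to the LUMO of partner B at B3LYP-D3(BJ)/def2-SVP, 4.5 eV. What actually moves has to be asked of the charges. Charges are IAO charges and bond orders are Wiberg bond orders in the IAO basis, at B3LYP-D3(BJ)/def2-SVP. Partner A has given up 0.17 e of charge at the transition state, and partner B has taken up 0.17 e of charge at the transition state.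

Now the geometry, one new bond at a time. The optimised structure has C7-C3 measuring 2.43 Å at the transition state. The forecast of 2.33 Å for C7-C3 turned out 0.10 Å too short, which counts as a hit. The same structure also has C9-C1 measuring 2.20 Å. The forecast of 2.18 Å for C9-C1 turned out 0.02 Å too short, which counts as a hit.

A length at the top of the climb means little until one knows where the path ends. The calculation ends it with C7-C3 measuring 1.52 Å at the product end of the path and C9-C1 measuring 1.52 Å. How far have the bonds come in electronic terms? The bond order of C9-C1 at the transition state, 0.31, is larger than that of C7-C3, 0.21. C7-C3 has covered 21% of the way to its product bond order at the transition state, and C9-C1 has covered 31% of the way to its product bond order. The two forming bonds have made 26% of their change in bond order on average.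

What of the bonds of the old framework? The calculation has a bond order of 1.25 for C2-C6, a bond order of 1.49 for C7-C2 and a bond order of 1.51 for C6-C9. In the alkyne unit it has a bond order of 2.40 for C3-C1.

Where on the path, then, does the top of the climb lie? The blind forecast that the transition state would be central does not hold: this is an early transition state.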